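How high a barrier stands between the tert-butyl radical and this substrate? Here is the step as drawn: `C1C[C@]2(CC[C@@]13C[C:2](C(=O)O3)=[CH2:1])OC(C(=C)C2)=O.C[C:5](C)C>>[C@]12(CC(C(=O)O2)=C)CC[C@@]2(C[C:2](C(=O)O2)[CH2:1][C:5](C)(C)C)CC1`. In kind, the step is an addition of a carbon radical to the unsubstituted end of an alkene that bears a carbonyl group.

Reading it as a synthetic chemist, I begin with the substrate. It holds two alkene methylene groups, each on a five-membered ring that also contains an ester group, and a six-membered ring links those two rings. Only one alkene reacts in the drawing. There C1 is the methylene carbon and C2 the ring carbon, which carries the carbonyl carbon of the ester group. C5 is the radical carbon, with three methyl groups on it. One bond forms, C1-C5, and no bond breaks. C1-C2 becomes a single bond, and the product is drawn as a radical at C2.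

How close must C5 come to C1 at the transition state, and how much has the alkene bond stretched there? Take the alkene of the substrate: it has C1-C2 measuring 1.32 Å at the start of the path. The transition state itself has C1-C5 of length 2.37 Å at the transition state, along with C1-C2 at 1.34 Å in the transition structure. The product side then shows C1-C5 measuring 1.55 Å in the path's last minimum and a C1-C2 distance of 1.48 Å in the path's last minimum.

How high is the climb, and where does the step finish? For the energies, gas-phase electronic energy is meant, counted from the complex of the two partners. The energies and geometries come from a neural network potential named OrbMol v2. This addition faces a barrier that comes to 1.5 kcal/mol. The whole step comes with a reaction energy of -29.2 kcal/mol between the minima at either end. A single arrangement and conformer of the partners was followed, and a lower one is not ruled out. The potential imitates ωB97M-V with def2-TZVPD.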